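Note to self, the bonds to make and break in `COC(=O)[C@@H]1[C@@H](S(C)(=O)=O)[C@@H:7]2[N:9]=[N:8][C@@:3]1(C)[N:2]=[N:1]2>>COC(=O)[C@@H]1[C@@H](S(C)(=O)=O)[CH:7]=[N:9][N:8]=[C:3]1C.[N:1]#[N:2]`: C3-N2 and N1-C7 are the two that break, and the making happens between atoms already joined, at C3-N8, C7-N9 and N2-N1. As drawn, from left to right, this step is a retro-Diels-Alder loss of dinitrogen from the bicyclic adduct of an azine and an alkene.

Reactant first, `COC(=O)[C@@H]1[C@@H](S(C)(=O)=O)[C@H:7]2[N:1]=[N:2][C@:3]1(C)[N:8]=[N:9]2`. It is a bicyclic cage with C3 and C7 as the bridgehead carbons and three two-atom bridges strung between them. Any two bridges with the bridgeheads make a six-membered ring. One bridge is N2-N1, drawn as a nitrogen-nitrogen double bond, with N2 on C3 and N1 on C7. The second is N9-N8, also drawn double, with N8 on C3 and N9 on C7. The third is a pair of saturated carbons, each with one hydrogen: the one on C3 carries the methyl ester, and the one on C7 carries the methylsulfonyl group. C3 also bears a methyl group, and C7 bears a hydrogen.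

Once C3-N2 and N1-C7 are cut, the N2-N1 bridge leaves as `[N:1]#[N:2]`, and N2-N1 rises to a triple bond. The piece left behind is `COC(=O)[C@H]1[C:3](C)=[N:8][N:9]=[CH:7][C@@H]1S(C)(=O)=O`, a six-membered ring with two adjacent nitrogens. In this ring C3-N8 rises to a double bond at the carbon bearing the methyl group, C7-N9 rises to a double bond at the carbon bearing the hydrogen, and N9-N8 drops to a single bond.

Counted from the reactant at its lowest located minimum: electronic energies, gas phase, geometries from B3LYP-D3(BJ)/def2-SVP throughout. The barrier of this step: 8.4 kcal/mol at B3LYP/def2-SVP; 9.0 kcal/mol at B3LYP-D3(BJ)/def2-SVP; the move, +0.6 kcal/mol. Eight of ten of the 376 steps of its class computed alike show a move between +0.1 kcal/mol and +0.6 kcal/mol, with a median of +0.3 kcal/mol: this step lies at the upper edge of that span. From B3LYP/def2-SVP to B3LYP-D3(BJ)/def2-SVP the class hardly moves in the median, by +0.3 kcal/mol; a next step of this class computed alike is best given the allowance: 0.3 kcal/mol around its barrier at B3LYP/def2-SVP with the median added, which held for eight of ten or more of the counted steps. With nothing added this step's barriers at B3LYP/def2-SVP and at B3LYP-D3(BJ)/def2-SVP lie 0.6 kcal/mol apart; the sum with the median, 8.7 kcal/mol, is 0.3 kcal/mol off, within the allowance. This step is one of the 376 steps counted.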